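`FC(F)(F)[C:2]1=[C:4](C(F)(F)F)[C@@:3]2(c3ccc(Br)cc3)O[C@@H:7]1[CH:6]=[CH:9]2>>FC(F)(F)[C:2]#[C:4]C(F)(F)F.Brc1ccc(-[c:3]2o[cH:7][cH:6][cH:9]2)cc1`

`FC(F)(F)[C:2]1=[C:4](C(F)(F)F)[C@@H:3]2O[C@H:7]1[CH:6]=[CH:9]2>>FC(F)(F)[C:2]#[C:4]C(F)(F)F.o1[cH:3][cH:9][cH:6][cH:7]1`

Each of the two reactions drawn here, read from left to right, is a retro-Diels-Alder loss of an alkyne from a 7-oxanorbornadiene to a furan.

Both reactions start from the same bicyclic frame. Six carbons, C3, C4, C2, C7, C6 and C9, make up a six-membered ring, and one oxygen bridges C3 and C7, the two bridgehead carbons. C2 and C4 share a double bond, and each of them carries a trifluoromethyl group. C6 and C9 share the other double bond and each carries a hydrogen, as does C7.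

In the 4-bromophenyl member and the hydrogen member alike, two ring bonds break: C3-C4 and C7-C2. No bond forms between atoms that were apart in the reactant. The other changes are in bonds already there. C2-C4, a double bond in the reactant, is a triple bond in the alkyne. C3-C9 rises to a double bond, C6-C7 rises to a double bond, and C9-C6 drops to a single bond. The oxygen stays on C3 and C7, and these atoms with C9 and C6 make up the five-membered furan ring.

The one group that is changed sits on C3, an atom that loses a bond. In the hydrogen member C3 carries a hydrogen, and in the 4-bromophenyl member it carries a 4-bromophenyl ring.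

Both reactions release the same alkyne, with a trifluoromethyl group on each end. The hydrogen member leaves furan itself, and the 4-bromophenyl member leaves a furan with its 4-bromophenyl group on C3, next to the ring oxygen.

Each structure is the one optimised at B3LYP-D3(BJ)/def2-SVP, whatever the level of its energy; both members' barriers are counted from the reactant at its lowest located minimum; the barriers are told in electronic energy, in the gas phase; at 1.0 kcal/mol or less a gap counts as too close to call. At B3LYP-D3(BJ)/def2-SVP one finds a barrier of 28.4 kcal/mol for the 4-bromophenyl member and of 32.3 kcal/mol for the hydrogen member; between the two lies a gap of 3.9 kcal/mol, the 4-bromophenyl member being the lower. For the 4-bromophenyl member the barrier at B3LYP-D3(BJ)/def2-TZVP is 26.1 kcal/mol, for the hydrogen member it is 30.2 kcal/mol; between the two lies a gap of 4.1 kcal/mol, the 4-bromophenyl member being the lower. From B3LYP-D3(BJ)/def2-SVP to B3LYP-D3(BJ)/def2-TZVP the 4-bromophenyl member's barrier moves by -2.3 kcal/mol and the hydrogen member's by -2.1 kcal/mol: the gap (the hydrogen member's barrier less the 4-bromophenyl member's) goes from +3.9 kcal/mol to +4.1 kcal/mol and so moves by 0.2 kcal/mol. Over 202 counted pairs, made of 157 reactions of this class, barriers move by 1.6 kcal/mol in the median, gaps by 0.2 kcal/mol, each taken without its sign; in eight of ten pairs the gap moves by 0.4 kcal/mol at most; the order that is called at B3LYP-D3(BJ)/def2-SVP, in 95 pairs, stands at B3LYP-D3(BJ)/def2-TZVP in 87, is turned round in none and is too close to call in 8; the count holds this pair too. When a further pair of the class is taken up, take the gap at B3LYP-D3(BJ)/def2-SVP as the estimate of the gap at B3LYP-D3(BJ)/def2-TZVP, usually to within 0.4 kcal/mol; against a gap's 0.2 kcal/mol, a barrier's own median move is 1.6 kcal/mol: twice as much or more; the 0.4 kcal/mol comes from the spread of the gaps' moves and holds nothing of the error of either level. Worked on this pair: a move of 0.2 kcal/mol, within the 0.4 kcal/mol that eight of ten keep; the pair's order holds: the 4-bromophenyl member has the lower barrier at B3LYP-D3(BJ)/def2-SVP and at B3LYP-D3(BJ)/def2-TZVP.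

How often such an estimate holds was counted on some computed cases of the class; for further cases it may hold less often.

The barriers are better taken from ωB97M-V/def2-TZVP, which on the same geometries gives 35.6 kcal/mol for the 4-bromophenyl member and 37.9 kcal/mol for the hydrogen member.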